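Which groups sit on the atoms that react? Drawn with its labels, the step is `C/[N+:6]([CH2-:4])=[CH:1]/C#N.CN(C)[CH:5]=[CH2:7]>>CN(C)[C@@H:5]1[C@@H:1](C#N)[N:6](C)[CH2:4][CH2:7]1`.

As drawn, from left to right, this step is a 1,3-dipolar cycloaddition of an azomethine ylide to an alkene.

What does the ylide bring? The ylide `[CH2-:4]/[N+:6](C)=[CH:1]\C#N` is a chain of three atoms: C1, N6 and C4. C1 carries a hydrogen and a cyano group and is joined to N6 by a double bond. N6 carries a methyl group and the formal positive charge. C4 is a methylene end with the formal negative charge.

What does the alkene bring? The alkene `[CH2:7]=[CH:5]N(C)C` has two carbons, C5 and C7, joined by a double bond. C5 carries a hydrogen and a dimethylamino group. C7 is a methylene end with two hydrogens.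

Which atoms meet? Two bonds form. C1-C5 joins the cyano-bearing carbon of the ylide to the dimethylamino-bearing carbon of the alkene. C4-C7 joins the two methylene ends. In the same step, C5-C7 and C1-N6 each drop to a single bond.

What is new in the product? The product `CN(C)[C@H:5]1[CH2:7][CH2:4][N:6](C)[C@@H:1]1C#N` holds a new five-membered ring, closed by these two bonds and running through N6. The cyano and dimethylamino groups sit on neighbouring ring carbons, C1 and C5, each a stereocentre as drawn. C4 and C7 are now neighbouring ring methylene groups, and N6 is a neutral ring nitrogen that keeps its methyl group.

What shape does the saddle point take? The calculation finds an endo transition state for this step.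

Counted from the complex of the two partners: electronic energies, gas phase, geometries from B3LYP-D3(BJ)/def2-SVP throughout. Counted from the separated molecules this step's barrier at B3LYP/def2-SVP is 7.6 kcal/mol: the two first bind to a complex 2.5 kcal/mol below them, and it is from that complex that the climb to the saddle point starts; so the barriers here count from it. Keep basis-set superposition in mind: with a double-zeta basis, partners that sit close use each other's basis functions, so the complex and the saddle point both come out a few kcal/mol too low relative to the separated molecules.

From B3LYP/def2-SVP to B3LYP-D3(BJ)/def2-SVP this step's barrier goes from 10.1 kcal/mol to 7.1 kcal/mol: by -3.0 kcal/mol. Of its class 308 steps are computed alike: for them that move has a median of -2.1 kcal/mol, and eight of ten lie between -3.2 kcal/mol and -1.3 kcal/mol: this step lies inside that span. A next step of this class computed alike: its barrier at B3LYP/def2-SVP plus the class's median, give or take 1.1 kcal/mol, is what to expect at B3LYP-D3(BJ)/def2-SVP: it held in eight of ten or more of these steps. On this step itself 10.1 kcal/mol with the median added gives 8.0 kcal/mol, 0.9 kcal/mol from the 7.1 kcal/mol at B3LYP-D3(BJ)/def2-SVP: within that allowance; with nothing added the two barriers lie 3.0 kcal/mol apart; this step is itself among the 308 steps counted.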